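`O=[S:5]1(=O)[CH2:8][CH:1]=[C:3](F)[C@H:4]1c1ccccc1`

The question is which bonds change in this step, between which atoms, and how far its barrier is corrected, with what margin for a further reaction of the class. As drawn, a phenyl group and one hydrogen sit on C4, a fluorine sits on the neighbouring C3, and two oxygen atoms sit on S5, which is bonded to C4: `O=[S:5]1(=O)[CH2:8][CH:1]=[C:3](F)[C@H:4]1c1ccccc1>>O=[S:5]=O.F/[C:3]([CH:1]=[CH2:8])=[CH:4]/c1ccccc1`. The step drawn here, read from left to right, is a cheletropic loss of sulfur dioxide from a 3-sulfolene to a diene.

The reactant is a five-membered ring made up of S5, C8, C1, C3 and C4. S5 is doubly bonded to each of its two oxygen atoms and singly bonded to the ring carbons C8 and C4. C8 is a methylene carbon between S5 and C1. C1 bears one hydrogen and is doubly bonded to C3, and C3 links that double bond to C4, the stereocentre of the ring.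

Two bonds break, both at S5: the C8-S5 bond and the C4-S5 bond. S5 and its two oxygen atoms make up the product `O=S=O`. Three carbon-carbon bonds change their order in the same step: C8-C1 rises to a double bond, C3-C4 rises to a double bond, and C1-C3 drops to a single bond. The other product, `[CH2:8]=[CH:1]/[C:3](F)=[CH:4]\c1ccccc1`, is an open chain of the four carbons C8, C1, C3 and C4, with a terminal methylene at C8. C3 still bears the fluorine, and C4, now no stereocentre, bears one hydrogen and the phenyl group. As drawn, the fluorine and the phenyl group lie on opposite sides of the C3-C4 double bond.

B3LYP-D3(BJ)/def2-SVP, gas phase, for energies, geometries and harmonic frequencies alike; in this class one molecule passes through the saddle point, and both barriers count from the reactant at its lowest located minimum. Zero-point energy is what a molecule's vibrations keep at absolute zero; a barrier takes in its change from starting point to saddle point. In electronic energy 18.8 kcal/mol, with zero-point energy 16.6 kcal/mol: this reaction's correction comes to -2.2 kcal/mol. In the 488 reactions counted for this class the median correction is -2.0 kcal/mol, four in five from -2.2 kcal/mol to -1.7 kcal/mol. What to try on a further reaction of the class: take off 2.0 kcal/mol, allow a margin of 0.3 kcal/mol; at least four cases in five stayed inside that. For this reaction the median correction gives 16.8 kcal/mol, the computed barrier 16.6 kcal/mol: a gap of 0.2 kcal/mol, inside the margin.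

How often such an estimate holds was counted on some computed cases of the class; for further cases it may hold less often.

This step's electronic barrier is better taken from ωB97M-V/def2-TZVP, which on the same geometries gives 33.6 kcal/mol.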